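Start with the bonds you have to make and break, and read them by their atom labels off the reaction as drawn: `N#CC[N:3]=[C:5]=[N:2]CC#N.C[C:7](=[O:10])[OH:8]>>C[C:7]([O:10]/[C:5]([NH:3]CC#N)=[N:2]\CC#N)=[O:8]`. As drawn, from left to right, this step is an addition of a carboxylic acid to a carbodiimide over a ring of six, giving the O-acylisourea.

Which bonds are new on the product side? Two: N3-H8 and C5-O10. Which bond is gone? O8-H8, the bond of the acid's hydroxyl group, and H8 passes from O8 to N3. What are the molecules? On the left you have a symmetrical carbodiimide: C5 is its central carbon, with a double bond to N3 and a double bond to N2, and each of those nitrogens carries a methylene group that ends in a cyano group. Its partner is acetic acid, where C7 bears a methyl group, a double bond to O10 and a single bond to O8, the hydroxyl oxygen that holds H8. On the right stands one molecule, the O-acylisourea. What sits at C5 now? O10, N3 and N2. N3-C5 drops to a single bond, and N3 now bears the former H8 beside its methylene group. At C7, O10-C7 drops to a single bond, and C7-O8 rises to a double bond. O10 now links C5 to C7.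

The comparison is of electronic energies in the gas phase; each reaction energy is taken between the separate, relaxed molecules of the two sides; one set of geometries, optimised at B3LYP-D3(BJ)/def2-SVP, serves both levels. The reaction energy of this step is -22.3 kcal/mol at M06-2X/def2-TZVP, -23.3 kcal/mol at ωB97M-V/def2-TZVP, a shift of -1.0 kcal/mol. For this class (49 counted steps), the same change of level shifts the reaction energy by -1.0 kcal/mol in the median, by -1.3 kcal/mol to -0.8 kcal/mol in eight of ten; this step, one of those counted, lies inside that span. For a further step in this class, take 1.0 kcal/mol off the value at M06-2X/def2-TZVP, and the result estimates that step's reaction energy at ωB97M-V/def2-TZVP, usually to within 0.3 kcal/mol, as far as that span reaches from the median; the margin is on the shift between the two levels alone, not on how accurate either level is. Worked on this step, -22.3 kcal/mol less 1.0 kcal/mol makes -23.3 kcal/mol: the value at ωB97M-V/def2-TZVP, to the tenth.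

How often such an estimate holds was counted on some computed cases of the class; for further cases it may hold less often.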